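Start with what the forecaster could see: the drawn structures, which bonds change, the level, the medium and what was asked. It could see no number of the calculation. The step as drawn: `CC(C)/[CH:5]=[S+:4]/[O-:1].O=C(C(F)(F)F)[CH:3]=[CH2:7]>>CC(C)[C@@H:5]1[S:4][O:1][C@@H:3](C(=O)C(F)(F)F)[CH2:7]1`. As drawn, from left to right, this step is a 1,3-dipolar cycloaddition of a sulfine (a thiocarbonyl oxide) to an alkene. Partner A is `CC(C)/[CH:5]=[S+:4]/[O-:1]`, which bears O1, S4 and C5, and partner B is `[CH2:7]=[CH:3]C(=O)C(F)(F)F`, which bears C3 and C7.

Reading the drawing, C5 carries one hydrogen and the isopropyl group and is double-bonded to S4. S4 has a formal positive charge, and O1 sits on S4 with a formal negative charge. In partner B, C3 bears the trifluoroacetyl group and is double-bonded to C7, a methylene end. Two bonds form, C5-C7 and O1-C3, and a five-membered ring closes through C5, S4, O1, C3 and C7. C5-S4 drops to a single bond. C7-C3 drops to a single bond. The isopropyl group stays on C5 and the trifluoroacetyl group stays on C3.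

The forecaster reasoned that C5 would be the nucleophilic end and that the isopropyl group would push it further that way. It reasoned that the trifluoroacetyl group would drain density from the double bond and make C7 the electrophilic site. C5 should then reach toward C7, and O1 should close onto C3 from a longer distance. The forecaster expected the carbon-carbon bond to be partly formed at the saddle point and the carbon-oxygen bond to be still looser. Two long forming bonds with little ring puckering would put the transition state early on the road to the product. The forecaster judged that an electron-rich dipole and a strongly electron-poor alkene would be well matched. It assumed that a gas-phase electronic energy would carry no entropic penalty, and it reasoned that both points would hold the barrier down.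

Three things to check against the calculation, in this order: the two forming bonds, the position of the saddle point on the path, and its height. This saddle point is the exo one, with the trifluoroacetyl carbonyl group s-cis to the reacting C7-C3 double bond, and the reacting atoms form a ring of five atoms. Along the path the bonds change in one stage.

Take the carbon-carbon bond. Start from the finished ring: a C5-C7 distance of 1.55 Å at the product end of the path, against a C5-C7 distance of 2.03 Å at the transition state. The forecast of 2.20 Å for C5-C7 is 0.17 Å longer than the calculated value.

Now the oxygen end of the new ring. The same pairing gives an O1-C3 distance of 1.42 Å at the product end of the path, against an O1-C3 distance of 2.37 Å at the transition state. The forecast of 2.60 Å for O1-C3 is 0.23 Å longer than the calculated value.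

Next the electronic side of the saddle point, with one convention to note: the charges are IAO charges and the bond orders are of Wiberg's kind, in the IAO basis, at B3LYP-D3(BJ)/def2-SVP. On the side of the old bonds the optimised structure has a bond order of 1.25 for C5-S4 at the transition state, a bond order of 1.43 for C7-C3 and a bond order of 1.20 for S4-O1. Turning to the new bonds, the bond order of O1-C3 at the transition state, 0.24, is smaller than that of C5-C7, 0.50. On average the two forming bonds stand at 37% of their change in bond order at the transition state. The blind forecast that the transition state would be early holds: the saddle point is early.

That leaves the energies. Barriers are counted from the separated molecules; unless something else is named they are given in electronic energy, in the gas phase, at ωB97X-D/def2-TZVP//B3LYP-D3(BJ)/def2-SVP. For the whole step the calculation has a reaction energy in electronic energy between the separate, relaxed molecules of the two sides at ωB97X-D/def2-TZVP//B3LYP-D3(BJ)/def2-SVP in the gas phase that comes to -29.0 kcal/mol. Then the height of the saddle point itself, functional by functional. On the geometries optimised at B3LYP-D3(BJ)/def2-SVP, the saddle point's and those of the minima on both sides, the barrier in electronic energy above the separated molecules in the gas phase comes to 2.5 kcal/mol at B3LYP-D3(BJ)/def2-SVP, 8.5 kcal/mol at M06-2X/6-311+G(d,p), 6.7 kcal/mol at M06-2X/6-31G(d), 15.0 kcal/mol at ωB97M-V/def2-TZVP and 16.9 kcal/mol at ωB97X-D/def2-TZVP. The blind forecast of 13.5 kcal/mol for the barrier in electronic energy above the separated molecules at ωB97X-D/def2-TZVP//B3LYP-D3(BJ)/def2-SVP in the gas phase lies 3.4 kcal/mol under the calculated value.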